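The problem as it is set: for the rearrangement `C/[C:8](O)=[C:6](\N)[O:9][CH:3]=O>>C[C:8]1(O)[O:9][C:6]1(N)[CH:3]=O`, how high is the barrier, and what is the reaction energy? The convention of the answer is this: unless something else is named, an energy here is an electronic energy at B3LYP-D3/TZVP in the gas phase, and a barrier is counted from the reactant as the data set optimised it on its own. The RGD1 data set gives the energies, at B3LYP-D3/TZVP; ours, on the set's geometries, are the bond orders and charges, at B3LYP-D3(BJ)/def2-SVP; the set assigned the saddle point to this reaction with a trained classifier, and it reports no path followed from it at a DFT level.

What has to be known before anything else is which bonds change. The drawn structures answer that. In the reactant O9 links C6 to the formyl carbon C3, and C6 is doubly bonded to C8, which carries a methyl and a hydroxyl group, while C6 carries the amino group. In the product the formyl group sits on C6, and O9 bridges C6 and C8 in a three-membered ring. So C3-O9 breaks, C6-C3 forms and C8-O9 forms, and C6-C8 drops to a single bond. The reacting atoms C3, O9, C8 and C6 make up a ring of four at the saddle point.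

What would one say about the height of the barrier from the structures alone? The forecaster reasoned that the amino group should help C6 attack C3 (a mistake, since that group makes the far carbon, C8, nucleophilic rather than C6), and that the groups on C8 should ready it for O9. Against this, the forecaster argued that a tightly folded arrangement with every partial bond poorly developed should cost a great deal of energy. It also expected the loss of the enol conjugation and the small ring of the product to count against the step. The forecaster concluded that C3-O9 should be stretched but partly present, and that C8-O9 should be only partly formed and somewhat longer.

How high, then? The calculation gives a 56.0 kcal/mol barrier in electronic energy at B3LYP-D3/TZVP in the gas phase (above the reactant as the data set optimised it on its own). On the height: the blind forecast of 52.0 kcal/mol for the barrier in electronic energy at B3LYP-D3/TZVP in the gas phase (above the reactant as the data set optimised it on its own) came out 4.0 kcal/mol too low.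

Where do the three bonds stand in the picture at the saddle point? The calculation gives 1.60 Å for C6-C3 and 2.34 Å for C8-O9 and 2.27 Å for C3-O9 at the transition state. On the bond that closes the small ring: the forecast of 2.05 Å for C8-O9 came out 0.29 Å too short. On the bond to the formyl carbon: the forecast of 1.95 Å for C3-O9 came out 0.32 Å too short.

Lengths alone do not say how much bonding there is, so a second yardstick has to be named: the charges are IAO charges and the bond orders are of Wiberg's kind, in the IAO basis, at B3LYP-D3(BJ)/def2-SVP on the data set's geometries. By it, the bond order of C8-O9 at the transition state, 0.21, is smaller than that of C6-C3, 0.78. The calculation also gives a C3-O9 bond order of 0.20 at the transition state, and a C6-C8 bond order of 0.96. On each bond's share of its change: C6-C3 stands at 80% of its change in bond order, C8-O9 stands at 20% of its change in bond order, and C3-O9 stands at 85% of its change in bond order. On the ring closure set against the other two: C6-C3 is further along than C8-O9 at the transition state, and at the transition state, C3-O9 is further along than C8-O9. What charge does the oxygen carry there, with two such low bond orders? The calculation gives O9 with a charge of -0.65 e at the transition state, next to C8 with a charge of 0.37 e. On the position as a whole: the three forming and breaking bonds have made 62% of their change in bond order on average, and the saddle point is late.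

What remains to be known is the energy of the product side. The calculation gives a reaction energy of 13.4 kcal/mol in electronic energy at B3LYP-D3/TZVP in the gas phase (between the molecules of the two sides, each as the data set optimised it on its own). For the way back it gives a reverse barrier of 42.6 kcal/mol in electronic energy at B3LYP-D3/TZVP in the gas phase (above the product as the data set optimised it on its own).

The answer: a barrier of 56.0 kcal/mol in electronic energy at B3LYP-D3/TZVP in the gas phase (above the reactant as the data set optimised it on its own); a reaction energy of 13.4 kcal/mol in electronic energy at B3LYP-D3/TZVP in the gas phase (between the molecules of the two sides, each as the data set optimised it on its own).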